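`CO[c:5]1[cH:3][cH:4][cH:2]c(=O)[o:9]1.CS[C:6]#[CH:1]`

Today we look at one position only: C6, the alkyne carbon that carries the group we vary. Four groups are tried there, methylthio, trifluoromethyl, methyl and methoxy, and you will meet them in that order. As drawn, the four alkynes are `C#CSC`, `C#CC(F)(F)F`, `C#CC` and `C#COC`. Each of them meets the same ring, `COc1cccc(=O)o1`. Write the methylthio case out with its labels and you have `CO[c:5]1[cH:3][cH:4][cH:2]c(=O)[o:9]1.CS[C:6]#[CH:1]>>CO[C@:5]12[CH:3]=[CH:4][C@H:2](C(=O)[O:9]1)[C:6](SC)=[CH:1]2`.

What do all four share? Start with the ring. It has six members, one of them the oxygen O9. O9 is joined to C5 on one side and to the carbonyl carbon on the other. Walk round from C5 and you pass C3, C4 and C2, and C2 is bonded to that carbonyl carbon. C5 carries a methoxy group of its own. In the alkyne, C1 bears a hydrogen and C6 bears the group in question.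

Which bonds form? Two: C2-C6 and C5-C1. No bond is drawn as breaking. The two new bonds bridge the ring from C2 to C5 through the alkyne carbons, and the product is a bridged bicycle. In that product C4-C3 is a double bond, and C6-C1, a triple bond in the alkyne, stands as a double bond. C5 now carries the methoxy oxygen, O9, C3 and C1.

What differs, then? Only the group on C6. It sits on the carbon that bonds to C2, while C1, the carbon that bonds to C5, keeps its hydrogen in every member. You can sort the groups by the atom that joins them to C6. That atom is carbon in the trifluoromethyl and methyl members, sulfur in the methylthio member and oxygen in the methoxy member. The two carbon-linked groups differ in what that carbon holds: three fluorines or three hydrogens. The sulfur-linked and oxygen-linked groups each hold a methyl on that atom. The methoxy member also has the same group on both partners, on C5 and on C6, and in its product C1 stands between those two carbons.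

That leaves three open questions for you. How high is each barrier, how far have the new bonds come at the saddle point, and which quantity goes along with the barrier from member to member?

One convention before any energy: the setting, unless another is named: electronic energy, ωB97M-V/def2-TZVP//B3LYP-D3(BJ)/def2-SVP, the gas phase, with a barrier measured from the separated molecules. How high is the climb for each group? In rising order of the barrier in electronic energy above the separated molecules at ωB97M-V/def2-TZVP//B3LYP-D3(BJ)/def2-SVP in the gas phase: the trifluoromethyl member, 20.2 kcal/mol; the methoxy member, 21.9 kcal/mol, and the methylthio member, 22.0 kcal/mol, about the same; the methyl member, 24.6 kcal/mol. The series spans a range of 4.4 kcal/mol between the lowest and the highest value of the barrier in electronic energy above the separated molecules at ωB97M-V/def2-TZVP//B3LYP-D3(BJ)/def2-SVP in the gas phase in the series. Beside it stands a range of 5.0 kcal/mol between the lowest and the highest value of the barrier in electronic energy above the separated molecules at B3LYP-D3(BJ)/def2-SVP in the gas phase in the series. Keep that sequence in mind while we take the other quantities one at a time.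

A note on the terms that come next: charges are IAO charges and bond orders are Wiberg bond orders in the IAO basis, at B3LYP-D3(BJ)/def2-SVP. How far have the two new bonds come at the saddle point? The two forming bonds have made 34% of their change in bond order on average at the transition state of the methylthio member, and the two forming bonds have made 32% of their change in bond order on average at the transition state of the trifluoromethyl member. The two forming bonds have made 35% of their change in bond order on average at the transition state of the methyl member, and the two forming bonds have made 31% of their change in bond order on average at the transition state of the methoxy member. The transition state is early in all four members.

And how evenly do C2-C6 and C5-C1 change? In rising order of the synchronicity at the transition state: the methylthio member, 0.87, and the methyl member, 0.91, and the trifluoromethyl member, 0.91, about the same; the methoxy member, 0.98. One member has a fact of its own to add: C2-C6 and C5-C1 are about equally far along at the transition state of the methoxy member.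

Now go to the atom where the groups sit. What charge does C6 carry at the saddle point? In rising order of the charge on C6 at the transition state: the methylthio member, -0.18 e; the trifluoromethyl member, -0.09 e; the methyl member, 0.02 e; the methoxy member, 0.16 e. Look across the triple bond to C1, where the calculation has -0.29 e on C1 at the transition state of the methylthio member, -0.22 e on C1 at the transition state of the trifluoromethyl member and -0.27 e on C1 at the transition state of the methyl member. The fourth value is -0.37 e on C1 at the transition state of the methoxy member. Does the charge on C6 at the transition state go along with the barrier?

Among the four members, in three of the five pairs that differ in both, the lower barrier in electronic energy above the separated molecules at ωB97M-V/def2-TZVP//B3LYP-D3(BJ)/def2-SVP in the gas phase goes with the more negative charge on C6 at the transition state, in the other two with the more positive: the two do not go one way together.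

Last comes the reaction energy, from the two separate molecules to the bridged product. In rising order of the reaction energy in electronic energy between the separate, relaxed molecules of the two sides at ωB97M-V/def2-TZVP//B3LYP-D3(BJ)/def2-SVP in the gas phase: the methoxy member, -46.1 kcal/mol; the trifluoromethyl member, -41.6 kcal/mol; the methylthio member, -37.8 kcal/mol; the methyl member, -34.4 kcal/mol. Does the reaction energy go along with the barrier here?

Among the four members, in four of the five pairs that differ in both, the lower barrier in electronic energy above the separated molecules at ωB97M-V/def2-TZVP//B3LYP-D3(BJ)/def2-SVP in the gas phase goes with the lower reaction energy between the separate, relaxed molecules of the two sides, in the other one with the higher.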